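`FC(F)(F)[C:2]([CH:9]=[C:1]=[O:8])=[O:7].[CH2:3]=[O:10]`

The question is what a cyclopropyl group on C3, in the place of a hydrogen, does to the barrier of the cycloaddition `FC(F)(F)[C:2]([CH:9]=[C:1]=[O:8])=[O:7].[CH2:3]=[O:10]>>FC(F)(F)[C:2]1=[CH:9][C:1](=[O:8])[O:10][CH2:3][O:7]1`.

The drawn structures set the scene. In `FC(F)(F)[C:2]([CH:9]=[C:1]=[O:8])=[O:7]` a trifluoromethyl group sits on C2, the carbon that carries O7, and the chain runs on through C9 to C1, which bears O8. The aldehyde `[CH2:3]=[O:10]` of the hydrogen member has two hydrogens on C3, and the aldehyde `[O:10]=[CH:3]C1CC1` of the cyclopropyl member has one hydrogen and the cyclopropyl ring there. Two bonds form, O7-C3 and C1-O10, and the product `[O:8]=[C:1]1[CH:9]=[C:2](C(F)(F)F)[O:7][CH2:3][O:10]1` has a six-membered ring. The varied group thus sits on C3, an atom of a new bond, and next to O10, the atom that forms the other new bond.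

The forecaster reasoned that the trifluoromethyl group would make C1 very electrophilic. It expected O10 to attack C1 ahead of the closure at C3. Partial positive charge should then collect on C3. The forecaster thought that a cyclopropyl group would delocalise this charge. Formaldehyde would have only its hydrogens for this. The forecaster concluded that the cyclopropyl member would have the lower barrier, and it guessed a size for the gap.

The level is ωB97M-V/def2-TZVP//B3LYP-D3(BJ)/def2-SVP in the gas phase and the energies are given in electronic energy, unless something else is named; a barrier is counted from the separated molecules. The blind forecast that the cyclopropyl member would have the lower barrier holds: the barrier in electronic energy above the separated molecules at ωB97M-V/def2-TZVP//B3LYP-D3(BJ)/def2-SVP in the gas phase for the hydrogen member, 2.3 kcal/mol, is higher than that for the cyclopropyl member, 0.4 kcal/mol. As to the size of the gap, the blind forecast of 2.5 kcal/mol for the gap by which the cyclopropyl member would lie below the other, both barriers taken in electronic energy above the separated molecules at ωB97M-V/def2-TZVP//B3LYP-D3(BJ)/def2-SVP in the gas phase, came out 0.6 kcal/mol too large, which counts as a hit. In the calculation, the barrier in electronic energy above the separated molecules at ωB97M-V/def2-TZVP//B3LYP-D3(BJ)/def2-SVP in the gas phase of the cyclopropyl member lies 1.9 kcal/mol below that of the hydrogen member.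

Next come the two transition states, one member beside the other. Bond orders are Wiberg bond orders in the IAO basis, at B3LYP-D3(BJ)/def2-SVP. The bond to ask about now is O7-C3, the new bond at the carbon that carries the varied group. The share of its change in bond order that O7-C3 has made at the transition state of the hydrogen member, 13%, is larger than that at the transition state of the cyclopropyl member, 5%. The other new bond is C1-O10. For this bond, C1-O10 has covered 18% of the way to its product bond order at the transition state of the hydrogen member, and C1-O10 has covered 23% of the way to its product bond order at the transition state of the cyclopropyl member. Within the cyclopropyl member, C1-O10 is further along than O7-C3 at the transition state of the cyclopropyl member. Taking both bonds at once, the mean share of their change in bond order that the two forming bonds have made at the transition state of the hydrogen member, 15%, and that at the transition state of the cyclopropyl member, 14%, are about the same. How evenly the two bonds change is the next question, and the synchronicity at the transition state of the hydrogen member, 0.85, is larger than that at the transition state of the cyclopropyl member, 0.38. The transition state is early in both members.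

The path ends at the ring product, and the reaction energy in electronic energy between the separate, relaxed molecules of the two sides at ωB97M-V/def2-TZVP//B3LYP-D3(BJ)/def2-SVP in the gas phase for the cyclopropyl member, -29.1 kcal/mol, is higher than that for the hydrogen member, -34.1 kcal/mol.

For the level of the geometries themselves, the barrier in electronic energy above the separated molecules at B3LYP-D3(BJ)/def2-SVP in the gas phase for the hydrogen member, -3.1 kcal/mol, is higher than that for the cyclopropyl member, -4.6 kcal/mol.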